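`Cn1cnc(-c2ccc([O:9][C@H:1]([CH3:3])[C:5]([NH:2][c:7]3occ(-c4ccc(Br)cc4)[n:4]3)=[O:8])cc2)c1`

Every bond stays in place across this step, and the stereocentre at C1 keeps its sense on both sides. We draw the molecule: `Cn1cnc(-c2ccc([O:9][C@H:1]([CH3:3])[C:5]([NH:2][c:7]3occ(-c4ccc(Br)cc4)[n:4]3)=[O:8])cc2)c1`. The step is a rotation around the bond from carbon to nitrogen in an N-aryl amide. Our axis is C5-N2. On the carbonyl side, C5 carries O8 and the chiral carbon C1, and C1 holds the methyl carbon C3 and the ether oxygen O9. From O9 the chain runs into a para-substituted benzene ring and ends at a methylimidazole. On the nitrogen side, N2 carries H2 and C7, a carbon of an oxazole ring that sits between the ring oxygen and N4. The far end of that ring bears a bromophenyl group. The origin of structures and energies is a neural network potential, OrbMol v2. The drawing leaves several things open, and we put them on the board as questions. Which neighbour of N2 faces O8 at each end of the turn? Does the C5-N2 bond stretch on the way over? Does N2 stay flat at the top, or does it pucker? Does the contact between H2 and O9 survive? Do the groups beyond the axis ride along? What does the climb cost? The potential mimics ωB97M-V in def2-TZVPD. We begin with the atoms on the axis. C7 and H2 trade places: C7 is on the side of O8 in the form it leaves, H2 in the form it reaches. The torsion angle O8-C5-N2-H2 runs from about 180° through 118° in the transition state to about 10°. In the form it leaves the torsion angle O8-C5-N2-C7 is about 0°, at the saddle point -114°, in the form it reaches about -175°. At the transition state C7 and H2 straddle the carbonyl plane and lean away from O8. C5-N2 goes from 1.38 Å in the form it leaves to 1.45 Å at the saddle and to 1.38 Å in the form it reaches. C5-O8 is 1.20 Å in the form it leaves, 1.19 Å in the transition structure and 1.21 Å in the form it reaches. Now we look at the nitrogen itself. At the saddle point the angle sum at N2 comes to about 340°; it is 360° in the form it leaves and 360° in the form it reaches. The contact H2···O9 is 2.0 Å in the form it leaves, 2.6 Å in the transition state and 3.7 Å in the form it reaches. We move outward along the chain. A turn about N2-C7 comes with the motion: at the transition state the tilt about N2-C7, counted from flat, comes to about 25°; it is about 5° in the form it leaves and about 60° in the form it reaches. The group joined through C1-C5 turns as well: in the form it leaves the dihedral angle C3-C1-C5-O8 is about 55°, at the saddle point 61°, in the form it reaches about 90°. Only one of the two paths over the top was calculated. That leaves the energies for the board. The scale is gas-phase electronic energy, from the first minimum. The turn costs a climb of 12.4 kcal/mol to the saddle point. The barrier comes from a single initial conformer. The second minimum sits 2.0 kcal/mol above the first, and from there the surface presents a barrier of 10.4 kcal/mol for the way back.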